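The forecaster thought first of the one-atom bridge. The step as drawn runs `COC(=O)[C:7]1=[C:8](C2CC2)[C@H:6]2CC[C@@H:1]1[C:2]2=[O:5]>>COC(=O)[C:7]1=[CH:1]CC[CH:6]=[C:8]1C1CC1.[C-:2]#[O+:5]`. The step drawn here, read from left to right, is a cheletropic loss of carbon monoxide from a cyclic ketone to a diene. What can be read off the drawing before anything else? The six-membered ring of the reactant carries an ester group and a cyclopropyl group on neighbouring ring carbons, and a carbonyl carbon spans that ring as a bridge. C2 carries O5 and is bonded to both C1 and C6. C7 bears the ester group and C8 bears the cyclopropyl group. C6-C2 and C1-C2 break, and C2 departs with O5. C7-C1 rises to a double bond, C6-C8 rises to a double bond, C2-O5 rises to a triple bond, and C8-C7 drops to a single bond.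

What would all of this cost? The forecaster reasoned that the price would be the stretching of two ordinary single bonds between carbon atoms. It reasoned that the ester group should come into conjugation with the emerging diene, and it expected that to lower the barrier somewhat. The forecaster judged that bridged ketones of this kind would need heating without forcing conditions, and it inferred a barrier from that. Would the two bonds stretch equally? The forecaster reasoned that they would have no need to. It pictured a stretched C1-C2 spreading radical character over C1, C7 and C8, with the cyclopropyl group at a terminal position and the ester group at the centre. It judged that arrangement the better stabilized one. A stretched C6-C2 would put the cyclopropyl group at the centre, where it should help less. The forecaster concluded that C1-C2 would be the longer bond at the transition state. It pictured both bonds stretched far beyond their starting lengths and the diene still unfinished, and it concluded that the transition state would lie in the middle of the path.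

What has to be established now is the saddle point itself. The optimised structure has a single imaginary frequency of 457i cm-1. Does the path pass through any intermediate on the way? Along the path the bonds change in one stage.

Which lengths do the two bridge bonds have? The calculation starts from C6-C2 measuring 1.55 Å at the reactant end of the path and arrives at C6-C2 measuring 2.18 Å at the transition state. The forecast of 2.05 Å for C6-C2 is 0.13 Å shorter than the calculated value and counts as a hit. The second bridge bond has C1-C2 measuring 1.54 Å at the reactant end of the path and then C1-C2 measuring 2.09 Å at the transition state. The forecast of 2.20 Å for C1-C2 is 0.11 Å longer than the calculated value and counts as a hit. Set side by side, C1-C2 at the transition state, 2.09 Å, is shorter than C6-C2, 2.18 Å. The forecast that C1-C2 would be the longer bond does not hold. And how is the motion across the saddle point shared out? Of the stretching of the two breaking bonds in the imaginary mode, C6-C2 makes up 42%.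

How much bonding remains across each stretched bond, and where does the charge go? For these questions, by bond order is meant the Wiberg bond order in the IAO basis, by charge the IAO charge, at B3LYP-D3(BJ)/def2-SVP. The bond order of C6-C2 at the transition state, 0.34, and that of C1-C2, 0.39, are about the same. And the bonds inside the ring? The saddle point shows a bond order of 1.40 for C6-C8 at the transition state, a bond order of 1.34 for C7-C1 and a bond order of 1.29 for C8-C7. The departing carbon monoxide unit has a bond order of 2.25 for C2-O5. What charge does C2 carry on the way? It bears 0.40 e on C2 at the reactant end of the path, and then 0.19 e on C2 at the transition state.

How far, then, has the change gone? C6-C2 has covered 62% of the way to its product bond order, and C1-C2 has covered 57% of the way to its product bond order. The two breaking bonds have made 60% of their change in bond order on average. The blind forecast that the transition state would be central holds: the transition state is central.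

Only the energies remain, and their terms have to be fixed before any height can be quoted: barriers are counted from the minimum at the reactant end of the path; unless something else is named they are given in electronic energy, in the gas phase, at ωB97M-V/def2-TZVP//B3LYP-D3(BJ)/def2-SVP. What separates the two ends of the path? The calculation has a reaction energy in electronic energy between the minima at the two ends of the path at ωB97M-V/def2-TZVP//B3LYP-D3(BJ)/def2-SVP in the gas phase that comes to 11.0 kcal/mol. And how high is the climb between them? Keeping the structures of the saddle point and of the minima on both sides as B3LYP-D3(BJ)/def2-SVP gave them, the barrier in electronic energy above the minimum at the reactant end of the path in the gas phase is 38.2 kcal/mol at B3LYP-D3(BJ)/def2-SVP, 38.0 kcal/mol at B3LYP/6-31G(d), 37.1 kcal/mol at B3LYP-D3(BJ)/6-31G(d), 46.5 kcal/mol at ωB97X-D/def2-SVP and 41.8 kcal/mol at ωB97M-V/def2-TZVP. The blind forecast of 31.0 kcal/mol for the barrier in electronic energy above the minimum at the reactant end of the path at ωB97M-V/def2-TZVP//B3LYP-D3(BJ)/def2-SVP in the gas phase lies 10.8 kcal/mol under the calculated value.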